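`C1C[N:5]([CH3:8])[C:2]1=[O:9]>>C1C[N:5]=[C:2]1[O:9][CH3:8]` Of the atoms in the amide group and its methyl substituent, whose charge changes most on the way to the transition state? The reactant `C1C[N:5]([CH3:8])[C:2]1=[O:9]` is a four-membered cyclic amide with a methyl group on the ring nitrogen; the product `C1C[N:5]=[C:2]1[O:9][CH3:8]` keeps the four-membered ring and bears a methoxy group on a carbon that is double-bonded to nitrogen. As drawn, C8-O9 forms and C8-N5 breaks.

Reactant end of the path, transition state, product end: in that order, the labelled atoms' IAO charges, at B3LYP-D3(BJ)/def2-SVP, in e: C8 -0.29, -0.22, -0.18; N5 -0.19, -0.38, -0.40; C2 0.42, 0.39, 0.34; O9 -0.46, -0.44, -0.31. N5 is the ring nitrogen, bonded in the reactant to the methyl carbon, the carbonyl carbon and a ring methylene group, and among the labelled atoms N5 has become more negative by 0.19 e on the way to the transition state, more than any other.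

Once more in the order reactant end of the path, transition state, product end, the bonds that change have these Wiberg orders (IAO basis, at B3LYP-D3(BJ)/def2-SVP): C8-O9 0.01, 0.38, 0.93; C8-N5 1.01, 0.42, 0.01; N5-C2 1.18, 1.51, 1.74; C2-O9 1.75, 1.44, 1.10. The methyl carbon C8 is the atom common to both of these bonds, held by the ring nitrogen in the reactant and by the former carbonyl oxygen in the product; among the bonds that form or break the one furthest along at the transition state is C8-N5, which breaks, at 59% of its change in bond order; the one least far along is C8-O9, which forms, at 41%. With C2 between nitrogen and oxygen, the reacting atoms close a ring of four atoms at the transition state. The synchronicity at the transition state is 0.82: it is counted only over the bonds that form or break (C8-O9 and C8-N5), not over those that only change their order, and 1 would mean that all of them have gone through the same share of their change in bond order. The Wiberg orders of an atom's own changing bonds, summed at the reactant end of the path, then at the transition state, then at the product end: N5 (C8-N5 and N5-C2): 2.19, 1.93, 1.75, with a value at the transition state that is neither its lowest nor its highest by as much as 0.10. For the passage of the methyl group from the ring nitrogen to the oxygen, the calculation gives an 85.8 kcal/mol barrier in electronic energy above the minimum at the reactant end of the path at ωB97M-V/def2-TZVP//B3LYP-D3(BJ)/def2-SVP in the gas phase.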